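Notes for later, on one step. At the reactant end of the path the drawing has two molecules, and the whole step reads `COC(=O)[N-:1][N+:7](C)=[CH2:6].COC[C:2]#[CH:5]>>COC[C:2]1=[CH:5][CH2:6][N:7](C)[N:1]1C(=O)OC`.

Take the left-hand partner by itself, `COC(=O)[N-:1][N+:7](C)=[CH2:6]`. N1 carries the formal negative charge and a methoxycarbonyl group. N7 carries the formal positive charge and a methyl group, and it has a double bond to C6, a methylene end. N1 and N7 are bonded to each other, so N1, N7 and C6 form a chain of three atoms.

The other partner, `COC[C:2]#[CH:5]`, has a triple bond, C5-C2. C5 holds one hydrogen, and C2 holds a methoxymethyl group.

Now the right-hand side, `COC[C:2]1=[CH:5][CH2:6][N:7](C)[N:1]1C(=O)OC`. Two bonds form, C6-C5 and N1-C2. The product has a five-membered ring. C6-N7 drops to a single bond. C5-C2 is drawn as a double bond on this side and keeps its hydrogen on C5. N1 is now bonded to N7, to C2 and to the ester group, and the methyl group stays on N7. C6 is a ring methylene between N7 and C5. Both formal charges are gone on this side.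

The step drawn here, read from left to right, is a 1,3-dipolar cycloaddition of an azomethine imine to an alkyne.

Two things stay open from the structures: where on the path the transition state sits, and in what sequence the two new bonds change. A word on conventions comes next: unless something else is named, an energy here is an electronic energy at B3LYP-D3(BJ)/def2-SVP in the gas phase and a barrier is counted from the complex of the two partners. The bond orders are of Wiberg's kind, in the IAO basis.

How high is the barrier? The climb comes out as a 7.3 kcal/mol barrier in electronic energy above the complex of the two partners at B3LYP-D3(BJ)/def2-SVP in the gas phase. Next to it stands a 10.8 kcal/mol barrier in electronic energy above the complex of the two partners at ωB97M-V/def2-TZVP//B3LYP-D3(BJ)/def2-SVP in the gas phase.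

Where does the transition state lie? 34% of the stretch of the path in which the bonds change lies before the transition state. Early or late is judged here by the bond orders: on average the two forming bonds have come 25% of their way at the transition state (early under 40%, late over 60%), which makes it early; the place on the way, in per cent of the stretch, is a second measure. The atoms to watch at that point are C6, C5, N1 and C2: once 34% of the stretch of the path in which the bonds change lies behind, the electronic energy at B3LYP-D3(BJ)/def2-SVP in the gas phase has come to 7.3 kcal/mol above the complex of the two partners; C6-C5 measures 2.21 Å (bond order 0.31), N1-C2 measures 2.38 Å (0.21).

Do C6-C5 and N1-C2 change together or one after the other? Along the path C6-C5 changes before N1-C2.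

At what place in the stretch does each of them reach its midpoint? C6-C5 is half changed at 44% of the stretch of the path in which the bonds change, and N1-C2 is half changed at 62% of that stretch.

The path has a single stage.

Back to C6-C5 and N1-C2 once more: once 97% of the stretch of the path in which the bonds change lies behind, the electronic energy at B3LYP-D3(BJ)/def2-SVP in the gas phase has come to 42.2 kcal/mol below the complex of the two partners; C6-C5 measures 1.53 Å (bond order 0.99), N1-C2 measures 1.58 Å (0.94).

The point at 97% of that stretch is not the path's end: its energy stands 18.0 kcal/mol above the minimum at the product end of the path. The calculation gives a reaction energy that comes to -60.2 kcal/mol in electronic energy between the minima at the two ends of the path at B3LYP-D3(BJ)/def2-SVP in the gas phase.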